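How high is the barrier when a methyl radical meets this substrate, `Clc1[cH:9][cH:2][c:8]2c(c1)C(C(N2Cc1cn(CCN2c3ccc(F)cc3C(C2=O)=O)nn1)=O)=O.[CH3:6]>>n1n(CCN2C(C(=O)c3cc(ccc23)F)=O)cc(n1)CN1[C:8]2[C@H:2]([CH3:6])[CH:9]C(Cl)=CC=2C(=O)C1=O`, and how long is the new bond at the saddle point?

Seeing only the structures, the forecaster thought the step should be exothermic because a carbon-carbon single bond would be gained.

Let us read the drawing together before going further with that thought. The substrate holds two fused units joined through a triazole ring. Each unit is a six-membered ring fused to a five-membered ring, and that five-membered ring holds one nitrogen and two carbonyl groups. One six-membered ring carries fluorine and the other carries chlorine. A two-carbon chain links the nitrogen of the fluorine-bearing unit to the triazole ring, and a single carbon links the triazole ring to the nitrogen of the chlorine-bearing unit.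

The labels all sit on the chlorine-bearing ring and on the radical. C8 bears the nitrogen, C2 is its neighbour with one hydrogen, and C9 is the next ring carbon, bonded to the carbon with the chlorine. C6 is the methyl carbon. In the product as drawn, C2-C6 forms, C9-C2 and C2-C8 drop to single bonds, and the unpaired electron is drawn on C9.

As drawn, the step is an attack of a small carbon radical at a ring carbon of a six-membered aromatic ring.

The forecaster argued that the addition should have a genuine barrier. It reasoned that the ring would begin to pay for its aromatic stabilisation before the new bond would give much back. The forecaster judged that the carbonyl groups would make the ring electron-poor, and that this should suit a mildly nucleophilic methyl radical. The chlorine should have only a small inductive influence. The triazole and the fluorine-bearing unit should play almost no role. The forecaster expected a barrier slightly below that of methyl addition to plain benzene. It also expected an early transition state with a long forming bond, because the step should be exothermic.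

Now to the calculation, and first to what its energies mean: gas-phase electronic energy is meant, counted from the isolated molecules. The source of the energies and structures is the neural network potential OrbMol v2.

Addition at C2 comes with a barrier of 7.7 kcal/mol. The blind forecast of 7.5 kcal/mol for the barrier came out 0.2 kcal/mol too low. The barrier rests on a single initial conformer.

For the step as a whole there is a -18.9 kcal/mol reaction energy, between the separate, relaxed molecules of both sides.

Now the geometry. Around C2 the ring shows C9-C2 at 1.39 Å at the path's reactant end and C2-C8 measuring 1.38 Å at the start of the path. Next to those stand C9-C2 measuring 1.41 Å at the transition state and C2-C8 measuring 1.40 Å at the saddle. Then come C9-C2 measuring 1.51 Å in the path's last minimum and C2-C8 measuring 1.49 Å at the product end.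

For the new bond, the calculation yields a C2-C6 length of 1.55 Å in the path's last minimum and C2-C6 measuring 2.22 Å at the saddle point. The forecast of 2.30 Å for C2-C6 lay 0.08 Å too long. The potential was fitted to ωB97M-V/def2-TZVPD. A correction fitted to DFT on related steps raised the energy of the separated reactants by four tenths of a kcal/mol.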